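Start with what is on the page. The nitrone `c1ccc([N+:4](=[CH2:3])[O-:5])cc1` has a phenyl ring on N4, and N4 carries the formal positive charge. O5 sits on the same nitrogen and carries the formal negative charge. C3 is a bare methylene end with two hydrogens and no group of its own. The alkyne partner `Brc1ccc([C:6]#[CH:9])cc1` is lopsided in a way any bench chemist spots at once. C6 carries the aryl ring with bromine at the para position, and C9 carries only a hydrogen.

So the practical question is which end of the alkyne goes on which end of the nitrone. There are two ways to join them, and each one forms two bonds. On the substituted carbon at carbon path, C3-C6 and O5-C9 form, as in `c1ccc([N+:4](=[CH2:3])[O-:5])cc1.Brc1ccc([C:6]#[CH:9])cc1>>Brc1ccc([C:6]2=[CH:9][O:5][N:4](c3ccccc3)[CH2:3]2)cc1`, and the product is `Brc1ccc([C:6]2=[CH:9][O:5][N:4](c3ccccc3)[CH2:3]2)cc1`. On the substituted carbon at oxygen path, C3-C9 and O5-C6 form, as in `c1ccc([N+:4](=[CH2:3])[O-:5])cc1.Brc1ccc([C:6]#[CH:9])cc1>>Brc1ccc([C:6]2=[CH:9][CH2:3][N:4](c3ccccc3)[O:5]2)cc1`, and the product is `Brc1ccc([C:6]2=[CH:9][CH2:3][N:4](c3ccccc3)[O:5]2)cc1`. Each product as drawn holds a five-membered ring made of C3, N4, O5 and both alkyne carbons. On both routes C3-N4 drops to a single bond and C6-C9 drops from a triple to a double bond.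

The forecaster looked at these drawings alone. The forecaster reasoned that a bond from C3 to C6 would push the alkyne's aryl ring toward the phenyl group on N4. The forecaster argued that O5 would act as the nucleophilic end. It reasoned that C6 would best accommodate developing charge, because the aryl ring would conjugate with the forming centre. The forecaster expected that the path with the substituted carbon at oxygen would have the lower barrier. It guessed a figure for the gap between the two barriers as well.

Here the level is ωB97M-V/def2-TZVP//B3LYP-D3(BJ)/def2-SVP in the gas phase, energies are told in electronic energy and a barrier is measured from the separated molecules, save where something else is named. On the order of the two barriers: the blind forecast that the substituted carbon at oxygen path would have the lower barrier holds: the barrier in electronic energy above the separated molecules at ωB97M-V/def2-TZVP//B3LYP-D3(BJ)/def2-SVP in the gas phase on the substituted carbon at carbon path, 10.6 kcal/mol, is higher than that on the substituted carbon at oxygen path, 8.9 kcal/mol. The blind forecast of 2.5 kcal/mol for the gap by which the substituted carbon at oxygen path would lie below the other, both barriers taken in electronic energy above the separated molecules at ωB97M-V/def2-TZVP//B3LYP-D3(BJ)/def2-SVP in the gas phase, came out 0.8 kcal/mol too large, which counts as a hit.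

Now for a look at the transition states themselves. The charges are IAO charges and the bond orders are of Wiberg's kind, in the IAO basis, at B3LYP-D3(BJ)/def2-SVP. On each route the reacting atoms form a ring of five atoms at the transition state. The transition state is early in both paths. Take the pair that puts the aryl-bearing carbon on C3: the optimised structure has 2.26 Å for C3-C6 and 2.04 Å for O5-C9 at the transition state of the substituted carbon at carbon path. O5-C9 and C3-C6 are about equally far along at the transition state of the substituted carbon at carbon path. The rival pair comes out at 2.17 Å for C3-C9 and 2.30 Å for O5-C6 at the transition state of the substituted carbon at oxygen path.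

Reading across the fork, the barrier in electronic energy above the separated molecules at ωB97M-V/def2-TZVP//B3LYP-D3(BJ)/def2-SVP in the gas phase of the substituted carbon at oxygen path lies 1.7 kcal/mol below that of the substituted carbon at carbon path. The substituted carbon at oxygen path is favoured over the substituted carbon at carbon path, of the paths computed.

What sets the two saddle points apart? Begin on the nitrone side, one atom at a time. At the methylene end, the charge on C3 at the transition state of the substituted carbon at carbon path, -0.18 e, and that at the transition state of the substituted carbon at oxygen path, -0.19 e, are about the same. At the oxygen end, the charge on O5 at the transition state of the substituted carbon at carbon path, -0.42 e, is more positive than that at the transition state of the substituted carbon at oxygen path, -0.45 e. Then go to the alkyne carbons, one route at a time. The calculation has C6 with a charge of -0.09 e at the transition state of the substituted carbon at carbon path and C9 with a charge of -0.13 e. The other route has C9 with a charge of -0.24 e at the transition state of the substituted carbon at oxygen path and C6 with a charge of 0.01 e.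

Turning to the two products, the reaction energy in electronic energy between the separate, relaxed molecules of the two sides at ωB97M-V/def2-TZVP//B3LYP-D3(BJ)/def2-SVP in the gas phase on the substituted carbon at carbon path, -53.0 kcal/mol, is higher than that on the substituted carbon at oxygen path, -54.3 kcal/mol. One more pair of barriers belongs here: the barrier in electronic energy above the separated molecules at B3LYP-D3(BJ)/def2-SVP in the gas phase on the substituted carbon at carbon path, 5.9 kcal/mol, is higher than that on the substituted carbon at oxygen path, 3.5 kcal/mol.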